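Groups at the reacting atoms, straight from `C[C:4]([CH3:9])=[CH:1][N-:5][N+:7]#[C:8]C(F)F>>C[C:4](=[CH2:9])/[CH:1]=[N:5]\[N:7]=[CH:8]\C(F)F`: C9 is a methyl carbon on C4, and C4 also bears another methyl group and a double bond to C1. C1 carries one hydrogen and is joined to N5, which has the negative formal charge. C8 is the carbon of a carbon-nitrogen triple bond to the positively charged N7, and it carries a difluoromethyl group. As drawn, from left to right, this step is a [1,6] shift of hydrogen from a methyl group, cis to the dipole on the far carbon of the vinyl group, to the nitrile carbon of an N-vinyl nitrile imine, giving an azine. This shift is one of two rival steps of this nitrile imine, and this calculation does not show it to beat the other, ring closure to a 4H-pyrazole. Worth keeping straight: the reactant is the nitrile imine, the product `[CH2:9]=[C:4](C)/[CH:1]=[N:5]\[N:7]=[CH:8]\C(F)F` is the azine. The chain to walk along has six atoms: C9, C4, C1, N5, N7, C8. H9 passes from C9 to C8: the H9-C9 bond breaks and the H9-C8 bond forms. The C9-C4 bond rises to a double bond, leaving C9 as a methylene end. The C4-C1 bond drops to a single bond, and the C1-N5 bond rises to a double bond. The triple bond at C8 is drawn double in the product, where C8 holds the former H9 beside its difluoromethyl group. N5 and N7 carry formal charges in the reactant and none in the product. Barriers are told in electronic energy, at B3LYP-D3(BJ)/def2-SVP; each barrier stands above the reactant at its lowest located minimum; no structure was relaxed in a solvent model: each such model acts on the gas-phase geometries as they are. This step's barrier stands at 24.5 kcal/mol in the gas phase and at 24.3 kcal/mol in a conductor-like polarizable continuum model of toluene: the change of medium shifts the barrier by -0.2 kcal/mol. With 99 steps of this class counted, the median shift of the barrier is -0.3 kcal/mol; eight of ten lie between -0.5 kcal/mol and -0.1 kcal/mol; this step belongs to those counted and lies within that span. Where a further step of this class comes in, to get the barrier in the conductor-like model of toluene, take 0.3 kcal/mol off the one in the gas phase, plus or minus 0.2 kcal/mol (so far does the span reach from its median); the margin takes up the spread of the shift: how near a continuum model comes to a real solvent is another matter; with 0.2 kcal/mol of margin on 0.3 kcal/mol, eight cases of ten share the sign of the shift, while its size runs from -0.5 kcal/mol to -0.1 kcal/mol: which way is settled, how far is not. For the step at hand, 24.5 kcal/mol less 0.3 kcal/mol gives 24.2 kcal/mol; the barrier computed in the conductor-like model of toluene is 24.3 kcal/mol, a distance of 0.1 kcal/mol, inside the margin; without the 0.3 kcal/mol of the rule the gap is 0.2 kcal/mol.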